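Look at the groups on the reacting atoms in `C[C:2]#[N+:1][S-:6].C1C[C:5](=[O:3])C1>>C[C:2]1=[N:1][S:6][O:3][C:5]12CCC2`. The step drawn here, read from left to right, is a 1,3-dipolar cycloaddition of a nitrile sulfide to a carbonyl group. This way round is one of two ways in which these two partners could add; calculation alone does not settle which way such partners take in an experiment. What do you have on the left? In the nitrile sulfide, C2 carries a methyl group and is triple-bonded to N1, which bears the formal plus charge; N1 is bonded to S6, which bears the formal minus charge. The other molecule is cyclobutanone: its carbonyl carbon C5 stands in a four-membered ring with a methylene group on each side, and it is double-bonded to O3. Which bonds must change? C2-C5 forms, joining the two carbons, and S6-O3 forms, joining sulfur to the carbonyl oxygen. C5-O3 drops to a single bond, and C2-N1 is drawn double on the right. What is new in the product? A five-membered ring of C2, N1, S6, O3 and C5, free of formal charges. C5 now bears O3, C2 and two ring methylene groups, and both rings share it. B3LYP-D3(BJ)/def2-SVP for energies, geometries and harmonic frequencies alike, ideal gases at 298.15 K and 1 atm each; in this class two molecules meet at the saddle point, and barriers count from the separated molecules. Zero-point energy, thermal enthalpy and entropy all change on the way up; the first two changes, and minus the temperature times the third, make the electronic barrier a free energy of activation. A barrier of 31.9 kcal/mol in free energy stands beside this step's electronic barrier of 17.5 kcal/mol: the correction is +14.4 kcal/mol. Taken alone the entropy term amounts to +13.7 kcal/mol; joining two freely moving molecules into one unit at the saddle point trades translation and rotation for vibration. 52 steps counted for the class: a median correction of +13.8 kcal/mol, four in five between +12.3 kcal/mol and +15.1 kcal/mol; this step's correction lies inside that range. The rule to carry over: electronic barrier plus 13.8 kcal/mol gives the barrier in free energy, within 1.5 kcal/mol for at least four in five counted steps. Applied here the rule yields 31.3 kcal/mol, the calculation 31.9 kcal/mol; that leaves 0.6 kcal/mol, which is inside the margin.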